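`C[N+:6]([C-:4](c1ccoc1)[CH:3]=[CH2:9])=[CH2:1]>>C[N:6]1[C:4](c2ccoc2)=[CH:3][CH2:9][CH2:1]1`

`C[N+:6]([C-:4](c1ccccc1F)[CH:3]=[CH2:9])=[CH2:1]>>C[N:6]1[C:4](c2ccccc2F)=[CH:3][CH2:9][CH2:1]1`

Taken from left to right as drawn, the one reaction is a 1,5-electrocyclisation of a C-vinyl azomethine ylide and so is the other.

One group is swapped between the two drawings: the group on C4, a 3-furyl ring in the 3-furyl member and a 2-fluorophenyl ring in the 2-fluorophenyl member. On the left-hand side each member is an open chain with separated formal charges: N6 is positive and carries the methylene end C1 through a double bond, and C4 is negative and carries a vinyl group, C3 double-bonded to C9. On the right-hand side each member is a neutral ring of five atoms: N6, C1, C9, C3 and C4. The bond changes are common to both members. C1-C9 is the new bond. C4-C3 rises to a double bond. N6-C1 drops to a single bond, and C3-C9 drops to a single bond. The swapped group sits directly on C4, an atom whose bonds change, on both sides: on the left it is on the negative carbon, on the right on the ring carbon double-bonded to C3. In the 2-fluorophenyl member the fluorine stands on the ring carbon next to the one bonded to C4. In the 3-furyl member one carbon separates the ring oxygen from the ring carbon bonded to C4.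

Two reaction energies within 1.0 kcal/mol of each other are too close to call; otherwise the more negative one is named as the lower; only the medium changes; the reaction energies stay electronic and at B3LYP-D3(BJ)/def2-SVP; the four numbers rest on the structures optimised in the gas phase; either member's reaction energy is a difference between the reactant and the product, each at its lowest located minimum: right-hand side less left-hand side.

For the reaction energy in the gas phase the calculation returns -38.4 kcal/mol for the 3-furyl member and -36.6 kcal/mol for the 2-fluorophenyl member; the difference comes to 1.8 kcal/mol, and the lower value belongs to the 3-furyl member.

Taken in a conductor-like polarizable continuum model of acetonitrile, the reaction energy is -36.8 kcal/mol in the 3-furyl member's case and -35.7 kcal/mol in the 2-fluorophenyl member's: the 3-furyl member is lower in reaction energy by 1.1 kcal/mol.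

The difference, the 2-fluorophenyl member's reaction energy less the 3-furyl member's, is what a formal exchange would cost or give: the 2-fluorophenyl member's reaction forwards together with the 3-furyl member's backwards.

As the medium changes, the 3-furyl member's reaction energy shifts by +1.6 kcal/mol, the 2-fluorophenyl member's by +0.9 kcal/mol; the difference between the two changes by 0.7 kcal/mol, from +1.8 kcal/mol to +1.1 kcal/mol.

In this class, where 122 pairs of 78 reactions are counted, a reaction energy shifts by 1.8 kcal/mol in the median, a difference by 0.7 kcal/mol (sizes only); eight in ten differences change by 1.5 kcal/mol at most; 107 pairs can be ranked in the gas phase, and in the conductor-like model of acetonitrile the ranking is unchanged in 93, reversed in 1 and lost, as too close, in 13; that count includes this pair.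

Looking ahead to the next pair of this class, take the difference as it stands in the gas phase and use that value in the conductor-like model of acetonitrile: eight pairs out of ten stay within 1.5 kcal/mol; the ranking is kept in 93 of 107 ranked pairs; for a single reaction energy the median shift is 1.8 kcal/mol, two times the difference's 0.7 kcal/mol or more; the 1.5 kcal/mol reflects how the differences scatter, not how accurate the continuum model is.

In this pair the difference changes by 0.7 kcal/mol, within the rule's 1.5 kcal/mol; in the gas phase as in the conductor-like model of acetonitrile, the lower reaction energy belongs to the 3-furyl member.

How often such an estimate holds was counted on some computed cases of the class; for further cases it may hold less often.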